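The bonds at issue, read from `[CH3:5][OH:3].C1CC([N:1]=[CH2:7])C1>>[CH2:5]=[O:3].C1CC([NH:1][CH3:7])C1`, are H5-C7 and H3-N1, which form, and H5-C5 and O3-H3, which break. As drawn, from left to right, this step is an uncatalysed transfer of two hydrogens from an alcohol to an imine.

The alcohol is methanol, `[CH3:5][OH:3]`. Its carbon, C5, carries three hydrogens, and H5 is the one of these that moves. Its oxygen, O3, carries a single hydrogen, H3. The imine, `C1CC([N:1]=[CH2:7])C1`, has its double bond between N1 and C7. C7 is a methylene end: it bears two hydrogens and no group other than N1. N1 carries no hydrogen, and its remaining substituent is the cyclobutyl group, attached through a ring carbon that bears one hydrogen and two ring methylene neighbours. That group is a saturated ring of four carbons. C5 likewise bears no carbon substituent, so the groups next to the reacting atoms are few: hydrogens on both carbons, the hydroxyl oxygen on C5, and the cyclobutyl group on N1.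

The account of the step can be given from these structures. H5 passes from C5 to C7, and H3 passes from O3 to N1. Each hydrogen leaves the alcohol and arrives on the imine, one on the carbon end of the double bond and the other on its nitrogen end. C5-O3 rises to a double bond, and C7-N1 drops to a single bond. The products are formaldehyde, `[CH2:5]=[O:3]`, and the secondary amine `C1CC([NH:1][CH3:7])C1`. In that amine, N1 carries the former H3, and C7 has become a methyl group with the former H5 among its three hydrogens. The cyclobutyl group comes through with its bonds as drawn.

Two further points can be read from the drawing. Every species is neutral, with no formal charge on any atom. The heavy atoms of the two molecules never become joined in the products, since hydrogens alone cross between them. What the drawing leaves open is how far each of the changing bonds has travelled at the saddle point, and how much energy the passage takes; those questions belong to the calculation.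

A bond's progress is the share made of its change in Wiberg bond order from end to end of the path; the energies, electronic, in the gas phase, at B3LYP-D3(BJ)/def2-SVP, count from the complex of the two partners. The barrier comes to 30.7 kcal/mol, the reaction energy to +2.9 kcal/mol. The saddle point has H5-C7 at 1.54 Å (bond order 0.32), H3-N1 at 1.14 Å (bond order 0.61), H5-C5 at 1.27 Å (bond order 0.61) and O3-H3 at 1.38 Å (bond order 0.28). There the four forming and breaking bonds have come 50% of their way on the mean; in its class, 76 steps computed alike, the median is 52% and eight of ten lie between 49% and 56%: this step lies at the lower edge of that span, within a point of its end. Halved at the median of their reaction energies, +3.8 kcal/mol, these steps show a median of 50% at the saddle points of the less uphill half and of 54% in the other half: in this class the bonds have come less far at the saddle points of the less uphill steps; this step is of the less uphill half. Beside two other classes computed alike, from the most downhill on, each with its median reaction energy and the median of how far the bonds have come at its saddle points: a 1,3-dipolar cycloaddition of a nitrile oxide to a nitrile, 59 steps: -52.5 kcal/mol, 21%; a transfer of two hydrogens from an amine borane to an imine, 54 steps: -19.8 kcal/mol, 38%; this step's class, 76 steps: +3.8 kcal/mol, 52%. In this step's class the bonds have come within 4 points of the class's median in eight of ten or more of the steps: so much to allow for on a next step of the class; less far the less uphill that next step is. This step's barrier is better taken from ωB97M-V/def2-TZVP, which on the same geometries gives 37.9 kcal/mol.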